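`C[C:3]1=[C:6](c2ccc(C#N)cc2)[CH2:4][O:2][S@:1](=O)[CH2:9]1`

The ring in which the bonds change has six members, and all of them are drawn in the reactant. Starting at sulfur, S1 is joined to O2 and to C9 and carries a second oxygen outside the ring; O2 is joined to C4, C4 to C6, C6 to C3 by the ring's double bond, and C3 back to C9. C4 and C9 are methylene carbons. C3 carries a methyl group, and C6 carries a benzene ring with a cyano group at the opposite position. The step as drawn is `C[C:3]1=[C:6](c2ccc(C#N)cc2)[CH2:4][O:2][S@:1](=O)[CH2:9]1>>C[C:3]([C:6](c1ccc(C#N)cc1)=[CH2:4])=[CH2:9].O=[S:1]=[O:2]`. As drawn, from left to right, this step is a retro-hetero-Diels-Alder loss of sulfur dioxide from a sultine to a diene.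

Comparing the two sides of the drawing, two bonds break, C9-S1 and C4-O2, and the ring falls apart into a four-carbon unit and a sulfur fragment. C6-C4 rises to a double bond, C9-C3 rises to a double bond, and C3-C6 drops to a single bond, so the carbons run C4, C6, C3, C9 with a double bond at each end of the chain. O2-S1 rises to a double bond, and S1 leaves with both of its oxygens. No bond forms between atoms that were apart in the reactant. The methyl group on C3 and the benzene ring on C6 take no part in the drawn changes.

What remains open is how the energy runs along this path. The level is B3LYP-D3(BJ)/def2-SVP in the gas phase and the energies are given in electronic energy, unless something else is named; a barrier is counted from the minimum at the reactant end of the path. The path computed for this step runs through the exo saddle point, though the endo one is lower in energy. By bond order is meant the Wiberg bond order in the IAO basis. Where does the transition state lie? The transition state comes at 41% of the stretch of the path in which the bonds change. How far have the bond changes come there? Judged by how far the bond changes have come at the transition state, 55% on average (under 40% early, over 60% late), the transition state is central; the per cent of the stretch says where it lies on the way, which is another measure. Along the path the bonds change in one stage. How high is the transition state? The climb comes out as a 19.3 kcal/mol barrier in electronic energy above the minimum at the reactant end of the path at B3LYP-D3(BJ)/def2-SVP in the gas phase. Beside it stands a 24.7 kcal/mol barrier in electronic energy above the minimum at the reactant end of the path at ωB97M-V/def2-TZVP//B3LYP-D3(BJ)/def2-SVP in the gas phase.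

The atoms to watch along the path are C9 and S1, and C4 and O2, the ends of the two bonds that break. 50% into the stretch of the path in which the bonds change, the electronic energy at B3LYP-D3(BJ)/def2-SVP in the gas phase stands at 18.2 kcal/mol above the minimum at the reactant end of the path; C9-S1 is 2.41 Å long (bond order 0.30), C4-O2 is 2.09 Å long (0.26). C9-S1 and C4-O2 remain the bonds to look at. 98% into that stretch the energy stands at 10.2 kcal/mol; C9-S1 is 2.80 Å long (bond order 0.10), C4-O2 is 2.69 Å long (0.04). At 98% of that stretch the path is not yet at its end: the energy there lies 3.7 kcal/mol above the minimum at the product end of the path. The step carries a 6.5 kcal/mol reaction energy in electronic energy between the minima at the two ends of the path at B3LYP-D3(BJ)/def2-SVP in the gas phase.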